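What can be read off the structures before any energy is asked for? The diene `[CH2:1]=[CH:6][C:2](=[CH2:8])Cl` carries a chlorine on C2, an inner carbon, while its ends C1 and C8 are plain methylene groups. The partner `O=C1C=CC(=O)[C:4](Br)=[CH:9]1` is a six-membered ring with two carbonyl groups. Its reacting double bond C4-C9 lies between those carbonyls, with a bromine on C4 and a hydrogen on C9. C1-C4 forms and C8-C9 forms. C1-C6 drops to a single bond, C2-C8 drops to a single bond, C4-C9 drops to a single bond, and C6-C2 rises to a double bond that keeps the chlorine. The reacting atoms make a ring of six at the exo transition state, and the product is `O=C1C=CC(=O)[C@]2(Br)CC=C(Cl)C[C@H]12`.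

How high should the climb be? The forecaster reasoned that the two carbonyl groups and the bromine make the ring partner a strong acceptor. It thought that the chlorine would do little for the diene. From this it expected a low barrier for a treatment that includes dispersion. For the reaction energy, the forecaster argued that trading two pi bonds for two sigma bonds should release much energy, and it expected the new bromine-bearing quaternary carbon and the lost conjugation to take something away from that.

A number means nothing until its convention is fixed: energies are given in electronic energy at ωB97M-V/def2-TZVP//B3LYP-D3(BJ)/def2-SVP in the gas phase, unless something else is named, and a barrier is counted from the separated molecules. For the saddle point the calculation gives a 17.4 kcal/mol barrier in electronic energy above the separated molecules at ωB97M-V/def2-TZVP//B3LYP-D3(BJ)/def2-SVP in the gas phase. The blind forecast of 13.0 kcal/mol for the barrier in electronic energy above the separated molecules at ωB97M-V/def2-TZVP//B3LYP-D3(BJ)/def2-SVP in the gas phase was 4.4 kcal/mol too low. On the other side of the step stands a reaction energy of -47.0 kcal/mol in electronic energy between the separate, relaxed molecules of the two sides at ωB97M-V/def2-TZVP//B3LYP-D3(BJ)/def2-SVP in the gas phase. As to the energy released, the blind forecast of -33.0 kcal/mol for the reaction energy in electronic energy between the separate, relaxed molecules of the two sides at ωB97M-V/def2-TZVP//B3LYP-D3(BJ)/def2-SVP in the gas phase was 14.0 kcal/mol too high.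

Which kind of energy is meant by the barrier? With the vibrations' lowest level included, going from electronic energy to electronic energy with zero-point energy at B3LYP-D3(BJ)/def2-SVP in the gas phase raises the barrier, counted from the separated molecules, by 1.3 kcal/mol. The enthalpy of activation is the enthalpy of the transition state minus that of the starting molecules, thermal terms included. Here going from electronic energy to enthalpy at B3LYP-D3(BJ)/def2-SVP in the gas phase moves the barrier, counted from the separated molecules, by 0.8 kcal/mol, which counts as about the same. The next kind changes the picture: going from electronic energy to free energy (harmonic, 1 atm) at B3LYP-D3(BJ)/def2-SVP in the gas phase raises the barrier, counted from the separated molecules, by 14.9 kcal/mol. With the low modes treated otherwise, going from electronic energy to free energy (low modes after Grimme, 1 atm) at B3LYP-D3(BJ)/def2-SVP in the gas phase raises the barrier, counted from the separated molecules, by 15.6 kcal/mol. Which standard state is meant has to be known as well, and the optimised structures yield a 30.4 kcal/mol barrier in free energy (harmonic, 1 M) above the separated molecules at ωB97M-V/def2-TZVP//B3LYP-D3(BJ)/def2-SVP in the gas phase.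

What remains to be asked is the level of theory on the same geometries: with the saddle point and the minima on both sides kept as optimised at B3LYP-D3(BJ)/def2-SVP, the barrier in electronic energy above the separated molecules in the gas phase comes to 11.1 kcal/mol at B3LYP-D3(BJ)/def2-SVP, 23.1 kcal/mol at B3LYP/6-31G(d), 17.1 kcal/mol at M06-2X/def2-TZVP and 17.4 kcal/mol at ωB97M-V/def2-TZVP. Taken singly, set against B3LYP-D3(BJ)/def2-SVP, B3LYP/6-31G(d)//B3LYP-D3(BJ)/def2-SVP raises the barrier, counted from the separated molecules, by 12.0 kcal/mol, both in electronic energy in the gas phase. For the other functional, set against B3LYP-D3(BJ)/def2-SVP, M06-2X/def2-TZVP//B3LYP-D3(BJ)/def2-SVP raises the barrier, counted from the separated molecules, by 6.1 kcal/mol, both in electronic energy in the gas phase.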